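`CC(C)[C:3](=[CH2:4])[N-:6][N+:2]#[C:7]c1ccccc1`

Reading off the drawing: an isopropyl group sits on C3, a phenyl group sits on C7, and C4 is a bare methylene end with two hydrogens. The step as drawn: `CC(C)[C:3](=[CH2:4])[N-:6][N+:2]#[C:7]c1ccccc1>>CC(C)[C:3]1=[N:6][N:2]=[C:7](c2ccccc2)[CH2:4]1`. The step drawn here, read from left to right, is a 1,5-electrocyclisation of an N-vinyl nitrile imine.

Now the reactant, atom by atom along its chain. C4 is double-bonded to C3. C3 holds the isopropyl group and is singly bonded to N6, which carries the formal minus charge. N6 is singly bonded to N2, which carries the formal plus charge. N2 is triple-bonded to C7, and the phenyl group hangs directly on C7. C4 and C7 are the two ends of this open chain of five atoms, with the two charged nitrogens side by side inside it.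

The two chain ends are what get joined: C7-C4 forms, and it is the one new bond of the step. No drawn bond is lost. C3-C4 drops to a single bond. N6-C3 rises to a double bond. C7-N2 is triple in the reactant and double in the product. N6-N2 is drawn as a single bond on both sides.

The product `CC(C)[C:3]1=[N:6][N:2]=[C:7](c2ccccc2)[CH2:4]1` has a five-membered ring of three carbons and two adjacent nitrogens, with no formal charges left. C4 keeps its two hydrogens and now links C3 and C7 as the ring's methylene, C3 bears the isopropyl group, and C7 bears the phenyl group.

Gas phase, electronic energies, barriers from the reactant at its lowest located minimum; the geometries come from B3LYP-D3(BJ)/def2-SVP. Between M06-2X/def2-TZVP and ωB97M-V/def2-TZVP this step's barrier moves by -5.1 kcal/mol: from 18.6 kcal/mol to 13.5 kcal/mol. The 52 steps of its class computed alike show -4.8 kcal/mol in the median for that change, eight of ten between -5.1 kcal/mol and -3.7 kcal/mol: this step lies at the lower edge of that span. In eight of ten or more of these steps the class's median, added to the barrier at M06-2X/def2-TZVP, gave the barrier at ωB97M-V/def2-TZVP to within 1.1 kcal/mol: on a next step of the class computed alike allow for that much. For this step the sum is 13.8 kcal/mol and the barrier at ωB97M-V/def2-TZVP 13.5 kcal/mol: 0.3 kcal/mol apart, within the allowance; with nothing added the two barriers lie 5.1 kcal/mol apart; this step is one of the 52 steps counted.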